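In `CS[c:4]1o[cH:9][cH:3][cH:7]1` the ring is a five-membered one with one oxygen, and C4 carries a methylsulfanyl group while C9, on the other side of the oxygen, carries a hydrogen. In `C/[CH:8]=[CH:2]/C=O` the double bond C2-C8 has the aldehyde group on C2 and a methyl group on C8.

Which bonds must change to reach `CS[C@@:4]12O[C@@H:9]([CH:3]=[CH:7]1)[C@@H:8](C)[C@@H:2]2C=O`? C4-C2 forms and C9-C8 forms. C7-C3 rises to a double bond. The bond C2-C8 drops to a single bond. The reacting atoms form a ring of six atoms at the transition state, which is exo, with the enal s-cis.

How high does this saddle point lie? The question has several answers, and a convention comes before any of them: what follows is electronic energy at ωB97M-V/def2-TZVP on geometries from B3LYP-D3(BJ)/def2-SVP in the gas phase wherever nothing else is named, with each barrier counted from the separated molecules. In that convention the step has a barrier of 20.2 kcal/mol in electronic energy above the separated molecules at ωB97M-V/def2-TZVP//B3LYP-D3(BJ)/def2-SVP in the gas phase.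

What does the zero-point energy do to this value? According to the frequencies, going from electronic energy to electronic energy with zero-point energy at B3LYP-D3(BJ)/def2-SVP in the gas phase raises the barrier, counted from the separated molecules, by 1.7 kcal/mol. The saddle point then stands at a barrier of 21.9 kcal/mol in electronic energy with zero-point energy above the separated molecules at ωB97M-V/def2-TZVP//B3LYP-D3(BJ)/def2-SVP in the gas phase.

What comes with the thermal terms? Here going from electronic energy to enthalpy at B3LYP-D3(BJ)/def2-SVP in the gas phase moves the barrier, counted from the separated molecules, by 0.8 kcal/mol, which counts as about the same. The computed result is a barrier of 21.0 kcal/mol in enthalpy above the separated molecules at ωB97M-V/def2-TZVP//B3LYP-D3(BJ)/def2-SVP in the gas phase.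

What happens once two molecules becoming one is counted in free energy? At this point going from electronic energy to free energy (harmonic, 1 atm) at B3LYP-D3(BJ)/def2-SVP in the gas phase raises the barrier, counted from the separated molecules, by 15.8 kcal/mol. The same saddle point is now quoted with a barrier of 36.0 kcal/mol in free energy (harmonic, 1 atm) above the separated molecules at ωB97M-V/def2-TZVP//B3LYP-D3(BJ)/def2-SVP in the gas phase.

Do the soft vibrations matter for that figure? In the treatment after Grimme, the entropy of each vibration is placed between that of a harmonic oscillator and that of a free rotor, closer to the rotor the softer the vibration is, while zero-point energy and enthalpy stay harmonic. With it the calculation arrives at a barrier of 36.0 kcal/mol in free energy (low modes after Grimme, 1 atm) above the separated molecules at ωB97M-V/def2-TZVP//B3LYP-D3(BJ)/def2-SVP in the gas phase.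

Which standard state is meant? With the other standard state, going from electronic energy to free energy (harmonic, 1 M) at B3LYP-D3(BJ)/def2-SVP in the gas phase raises the barrier, counted from the separated molecules, by 13.9 kcal/mol. The harmonic value is then a barrier of 34.1 kcal/mol in free energy (harmonic, 1 M) above the separated molecules at ωB97M-V/def2-TZVP//B3LYP-D3(BJ)/def2-SVP in the gas phase, and the treatment after Grimme yields a barrier of 34.1 kcal/mol in free energy (low modes after Grimme, 1 M) above the separated molecules at ωB97M-V/def2-TZVP//B3LYP-D3(BJ)/def2-SVP in the gas phase.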